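What happens to the atoms in this step, and how high is its barrier?

Let us read the groups on the reacting atoms off the drawing: `C[SiH:3](C)[C:7](c1ccc(Br)cc1)=[O:1]>>C[SiH:3](C)[O:1][C:7]c1ccc(Br)cc1`. The step drawn here, read from left to right, is a 1,2-shift of silicon from carbon to oxygen in an acylsilane. In the reactant, Si3 carries two methyl groups and one hydrogen, and it is bonded to C7. C7 is a carbonyl carbon: it is double-bonded to O1 and also bears a phenyl ring, and that ring has a bromine atom para to C7. O1 is bonded to C7 alone. Both Si3 and O1 are attached to C7, so they stand one atom apart in the reactant. The new bond is Si3-O1, and Si3-C7 breaks. C7-O1 drops to a single bond. O1 in the product bears two single bonds, one to Si3 and one to C7. C7 has two bonds as drawn, to O1 and to the ring, and carries no hydrogen.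

Geometries from B3LYP-D3(BJ)/def2-SVP; on them electronic energies in the gas phase, barriers from the reactant at its lowest located minimum. The barrier of this step: 36.0 kcal/mol at B3LYP-D3(BJ)/def2-SVP; 29.2 kcal/mol at ωB97M-V/def2-TZVP; the move, -6.8 kcal/mol. Its class, 87 steps computed alike, has a median of -7.0 kcal/mol for that change, with eight of ten from -7.7 kcal/mol to -6.7 kcal/mol: this step lies inside that span. Take the barrier at B3LYP-D3(BJ)/def2-SVP of a next step computed alike and add the median of its class; the barrier at ωB97M-V/def2-TZVP should lie within 0.7 kcal/mol of that: eight of ten or more of the counted steps lay inside. With nothing added this step's barriers at B3LYP-D3(BJ)/def2-SVP and at ωB97M-V/def2-TZVP lie 6.8 kcal/mol apart; once the median is added the distance is 0.2 kcal/mol (the sum: 29.0 kcal/mol): within the allowance. This step is not among the 87 steps counted.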